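The bonds to be made and broken carry their labels in the reaction as drawn: `[CH:6](=[CH:9]\C(=O)C)/[C@H]1C([C@@H]2O[C@]1(CC2)COc1ccc(OC)cc1)(C)C.[CH:2]1[CH:1]=[CH:4]C[CH:5]=1>>c1cc(ccc1OC)OC[C@@]12[C@H](C(C)(C)[C@H](O2)CC1)[C@@H:6]1[C@@H:9](C(C)=O)[C@@H:4]2C[C@H:5]1[CH:2]=[CH:1]2`. C6-C5 and C9-C4 are the new bonds, and they join the alkene carbons of the substrate to the two ends of the cyclopentadiene. No pair of atoms bonded in the drawn reactants loses its bond entirely. C6-C9, C5-C2 and C1-C4 each drop to a single bond, and C2-C1 rises to a double bond.

What sits on the reacting atoms? C9 carries the acetyl group. C6 carries a carbon of the oxygen-bridged ring system, and that ring carbon is bonded to a carbon with two methyl groups. C5 and C4 each carry one hydrogen and are linked to each other through a methylene group.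

As drawn, the step is a Diels-Alder reaction.

The two alkene carbons carry different groups. Are the two new bonds equally long at the transition state? How much bonding does each one have there? Which partner gives electrons? How high does the barrier lie, and where does the step end? The drawing is silent on each of these. Both energies and geometries come from OrbMol v2, which is a neural network potential. The potential approximates ωB97M-V/def2-TZVPD. Geometries and energies both include a correction from a small network taught on similar steps at the potential's target DFT level.

Take the lengths. In the calculation, C9-C4 in the transition structure, 2.35 Å, is longer than C6-C5, 2.09 Å. For comparison, the product has C6-C5 measuring 1.57 Å at the product end of the path and a C9-C4 distance of 1.57 Å in the path's last minimum.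

A distance alone leaves open how much bonding is present, and a sceptic wants a second measure. Wiberg bond orders and charges come from GFN2-xTB. The two new contacts show a C6-C5 bond order of 0.39 at the saddle and a C9-C4 bond order of 0.24. On the substrate's side stands a C6-C9 bond order of 1.44. On the cyclopentadiene's side stand a C5-C2 bond order of 1.43, a C2-C1 bond order of 1.39 and a C1-C4 bond order of 1.51.

Now the question of the electrons: which way has charge gone between the partners? The cyclopentadiene has given up electron density at the saddle point, and the substrate has taken up electron density at the transition state.

What remains to be known is the energy. Gas-phase electronic energy is meant, measured from the complex of the two partners. The climb to the transition state comes out as a barrier of 18.2 kcal/mol. And where does the step finish? The calculation closes it with an energy change of -22.4 kcal/mol between the two end minima. Only one starting arrangement and conformer of the partners was followed. The carbonyl group on the alkene lies under the diene (endo), and the other approach is not told here.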